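The forecaster had the two structures, the bonds that change, the level and the medium, and it had no number from the calculation. The reaction as drawn is `c1ccc([C:7]#[N+:6][S-:4])cc1.CO[C:8]#[C:2]C>>CO[c:8]1[c:7](-c2ccccc2)[n:6][s:4][c:2]1C`. The step drawn here, read from left to right, is a 1,3-dipolar cycloaddition of a nitrile sulfide to an alkyne. Partner A is `[S-:4][N+:6]#[C:7]c1ccccc1`, which bears S4, N6 and C7, and partner B is `C[C:2]#[C:8]OC`, which bears C2 and C8. Two bonds form, C7-C8 and S4-C2. In the product C7 carries the phenyl group, C8 carries the methoxy group and C2 carries the methyl group.

What can be reasoned from that much, and with what warrant? The forecaster reasoned that S4 would be the nucleophilic end of the dipole and C7 the electrophilic end. It also reasoned that the methoxy oxygen would push electron density onto C2 and leave C8 the more positive carbon. The forecaster concluded that the drawn orientation would pair electrophilic C7 with electrophilic C8 and nucleophilic S4 with nucleophilic C2. That pairing should be an electronic mismatch. The forecaster expected a barrier above that of a well matched addition of this dipole. It thought that the reactivity of the dipole and the energy released on forming the ring would keep that barrier in check. For the geometry, the forecaster expected C7-C8 to be the shorter forming bond because it would join two small atoms. S4-C2 should stay longer because a sulfur-carbon bond would have a longer equilibrium length and would also suffer the mismatch of charges. The forecaster expected the large release of energy to place the transition state on the reactant side of the path. It concluded that both forming bonds would still be long against their final values and that the transition state would be early.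

Each of those claims needs its own test, and the first thing to establish is the shape of the path. Does a single saddle point connect the two ends? The path runs in one stage, and the saddle point has a single imaginary frequency of 372i cm-1.

How long are the forming bonds at that point? The optimised structure has C7-C8 at 2.30 Å at the transition state. The forecast of 2.20 Å for C7-C8 was 0.10 Å too short, which counts as a hit. Across the other pair of atoms the structure shows S4-C2 at 2.78 Å. The forecast of 2.55 Å for S4-C2 was 0.23 Å too short.

A stretched distance means little without a yardstick, so what do these bonds measure in the finished ring? The calculation has C7-C8 at 1.45 Å at the product end of the path and S4-C2 at 1.73 Å.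

Distances still leave open how much bonding exists. For that question, the charges are IAO charges and the bond orders are of Wiberg's kind, in the IAO basis, at B3LYP-D3(BJ)/def2-SVP. The saddle point carries a C7-C8 bond order of 0.22 at the transition state and an S4-C2 bond order of 0.21. The two drawn triple bonds stand at a C7-N6 bond order of 2.16 and a C8-C2 bond order of 2.45.

How much of the journey does that represent? C7-C8 has made 19% of its change in bond order, and S4-C2 has made 18% of its change in bond order. Put as one figure, the two forming bonds have made 18% of their change in bond order on average. The balance between the two bonds comes to a synchronicity of 0.97 at the transition state, and C7-C8 and S4-C2 are about equally far along at the transition state. The motion across the saddle point is a separate matter: C7-C8 makes up 78% of the stretching of the two forming bonds in the imaginary mode, and S4-C2 makes up 22% of the stretching of the two forming bonds in the imaginary mode. On the position of the saddle point along the path, the blind forecast that the transition state would be early holds: the saddle point is early.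

Which way do the frontier orbitals of the partners pair up? Between them, the gap from the HOMO of partner B to the LUMO of partner A at B3LYP-D3(BJ)/def2-SVP, 4.2 eV, is smaller than the gap from the HOMO of partner A to the LUMO of partner B at B3LYP-D3(BJ)/def2-SVP, 7.2 eV.

That leaves the energies, and first the convention behind them: here the level is PBE0-D3(BJ)/def2-TZVP//B3LYP-D3(BJ)/def2-SVP in the gas phase, energies are told in enthalpy and a barrier is measured from the complex of the two partners, save where something else is named. What does the whole step release? The calculation gives a reaction energy of -85.2 kcal/mol at PBE0-D3(BJ)/def2-TZVP//B3LYP-D3(BJ)/def2-SVP in the gas phase, in enthalpy, between the minima at the two ends of the path.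

How high is the climb to the saddle point, and how much does that answer depend on the functional? One set of structures, the saddle point and the minima on both sides as optimised at B3LYP-D3(BJ)/def2-SVP, gives a barrier in enthalpy above the complex of the two partners in the gas phase of 16.6 kcal/mol at B3LYP-D3(BJ)/def2-SVP, 19.2 kcal/mol at M06-2X/6-31G(d), 21.5 kcal/mol at ωB97X-D/6-311+G(d,p), 21.5 kcal/mol at ωB97X-D/def2-TZVP and 16.8 kcal/mol at PBE0-D3(BJ)/def2-TZVP. The blind forecast of 20.0 kcal/mol for the barrier in enthalpy above the complex of the two partners at PBE0-D3(BJ)/def2-TZVP//B3LYP-D3(BJ)/def2-SVP in the gas phase was 3.2 kcal/mol too high.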